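`Fc1cccc(-c2ccc[n:8]c2)c1.[CH2:6]1[O:3][O:2]1`

N8-O3 has to form, and O3-O2 and O3-C6 have to break, in this reaction as drawn: `Fc1cccc(-c2ccc[n:8]c2)c1.[CH2:6]1[O:3][O:2]1>>Fc1cccc(-c2ccc[n+:8]([O-:3])c2)c1.[CH2:6]=[O:2]`. I read the left side. One partner is a pyridine ring with a fluorinated benzene ring attached, and N8 is its ring nitrogen. The other partner is a ring of three atoms: C6, O3 and O2. Now the right side. O3 has left that ring and sits on N8, with a formal plus on N8 and a formal minus on O3. C6 and O2 stay joined, and O2-C6 rises to a double bond. As drawn, from left to right, this step is an oxidation of a pyridine at nitrogen to its N-oxide by a dioxirane.

I fix the structures next. The saddle point and the minima on both sides were optimised at B3LYP-D3(BJ)/def2-SVP. Every other level here is a single point on those structures. So I have three questions. How high is the barrier at the level of the optimisation? What do the other levels give for it? How far does each of them differ from the level of the optimisation?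

I need a convention for the energies: unless the sentence names something else, read every energy as electronic energy at B3LYP-D3(BJ)/def2-SVP in the gas phase and every barrier as measured from the separated molecules. For the first question, the calculation gives a barrier of 10.1 kcal/mol at B3LYP-D3(BJ)/def2-SVP in the gas phase, in electronic energy, above the separated molecules. The next level keeps the basis set of the optimisation and has another functional. This single point has a barrier of 19.1 kcal/mol at ωB97X-D/def2-SVP//B3LYP-D3(BJ)/def2-SVP in the gas phase, in electronic energy, above the separated molecules. The last level has that second functional with another basis set. There I find a barrier of 16.4 kcal/mol at ωB97X-D/6-311+G(d,p)//B3LYP-D3(BJ)/def2-SVP in the gas phase, in electronic energy, above the separated molecules.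

Now the whole step, from the left side to the right side. I start again at the level of the optimisation, with a reaction energy of -34.2 kcal/mol at B3LYP-D3(BJ)/def2-SVP in the gas phase, in electronic energy, between the separate, relaxed molecules of the two sides. The next single point has a reaction energy of -31.6 kcal/mol at ωB97X-D/def2-SVP//B3LYP-D3(BJ)/def2-SVP in the gas phase, in electronic energy, between the separate, relaxed molecules of the two sides. The last one has a reaction energy of -31.9 kcal/mol at ωB97X-D/6-311+G(d,p)//B3LYP-D3(BJ)/def2-SVP in the gas phase, in electronic energy, between the separate, relaxed molecules of the two sides.

I return to the barrier for the third question, and I take the levels in the same order. In electronic energy in the gas phase, the change from B3LYP-D3(BJ)/def2-SVP to ωB97X-D/def2-SVP//B3LYP-D3(BJ)/def2-SVP raises the barrier, counted from the separated molecules, by 9.0 kcal/mol. I turn to the last level. In electronic energy in the gas phase, the change from B3LYP-D3(BJ)/def2-SVP to ωB97X-D/6-311+G(d,p)//B3LYP-D3(BJ)/def2-SVP raises the barrier, counted from the separated molecules, by 6.3 kcal/mol.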